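Notes to self, read the drawing carefully: `C[C:7](=[CH2:9])[C:4](F)=[CH2:3].CC(=O)OC[CH:1]=[O:2]>>CC(=O)OC[C@H:1]1[CH2:3][C:4](F)=[C:7](C)[CH2:9][O:2]1`.

On the four-carbon piece, a fluorine sits on C4 and a methyl group on C7, and these are the two inner carbons. C3 and C9 are plain methylene ends, so C3 stands next to the fluorine-bearing carbon and C9 next to the methyl-bearing one. On the other partner, C1 carries one hydrogen and the acetoxymethyl group, and O2 is joined to C1 alone. The ester part of that group stands one carbon away from C1, outside the atoms that change.

The step drawn here, read from left to right, is a hetero-Diels-Alder reaction of a diene with a heterodienophile.

Reading the bonds off the two sides: C3-C1 forms and C9-O2 forms. C4-C7 rises to a double bond. C3-C4 drops to a single bond, C7-C9 drops to a single bond, and C1-O2 drops to a single bond. The product is a six-membered ring of C1, C3, C4, C7, C9 and O2, with the fluorine and the methyl group on the two carbons of its double bond.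

The saddle point and the minima on both sides were optimised at B3LYP-D3(BJ)/def2-SVP, and every other level here is a single point on those geometries. At the saddle point the reacting atoms form a ring of six atoms, and the shape is exo, with acetoxymethyl as the reference group. How high is this saddle point at the level that found it? What do the other two levels give for it? And how far does each stand from the geometry's own number?

Here the level is B3LYP-D3(BJ)/def2-SVP in the gas phase, energies are told in electronic energy and a barrier is measured from the separated molecules, save where something else is named. The starting number for this step is a barrier of 16.7 kcal/mol in electronic energy above the separated molecules at B3LYP-D3(BJ)/def2-SVP in the gas phase. The next single point gives a barrier of 24.6 kcal/mol in electronic energy above the separated molecules at B3LYP/def2-SVP//B3LYP-D3(BJ)/def2-SVP in the gas phase. The last one gives a barrier of 23.2 kcal/mol in electronic energy above the separated molecules at ωB97X-D/6-311+G(d,p)//B3LYP-D3(BJ)/def2-SVP in the gas phase.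

Now the two ends of the step, in the same order of levels. The geometry's own level has a reaction energy of -29.9 kcal/mol in electronic energy between the separate, relaxed molecules of the two sides at B3LYP-D3(BJ)/def2-SVP in the gas phase. Next comes a reaction energy of -23.2 kcal/mol in electronic energy between the separate, relaxed molecules of the two sides at B3LYP/def2-SVP//B3LYP-D3(BJ)/def2-SVP in the gas phase. The last entry for this step is a reaction energy of -29.1 kcal/mol in electronic energy between the separate, relaxed molecules of the two sides at ωB97X-D/6-311+G(d,p)//B3LYP-D3(BJ)/def2-SVP in the gas phase.

Then the shifts of the barrier, again in that order. One term of the geometry's own level can be split off: at B3LYP-D3(BJ)/def2-SVP, in electronic energy, the D3(BJ) dispersion term lowers the barrier, counted from the separated molecules, by 7.9 kcal/mol. For the remaining level, set against B3LYP-D3(BJ)/def2-SVP, ωB97X-D/6-311+G(d,p)//B3LYP-D3(BJ)/def2-SVP raises the barrier, counted from the separated molecules, by 6.5 kcal/mol; both barriers are in electronic energy in the gas phase.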